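`N/[CH:1]=[CH:9]\N[CH:2]=[C:6]=O`

An amino group on C1 and a bridging amine nitrogen on C9 flank the alkene of the reactant in `N/[CH:1]=[CH:9]\N[CH:2]=[C:6]=O>>N[C@@H:1]1[C:6](=O)[C@@H:2]2N[C@@H:9]21`. Sorted by what happens to the bonds, this step stands with steps that start from one molecule, from a public data set, recomputed alike, in which likewise two carbon-carbon bonds form and two carbon-carbon double bonds become single bonds. Membership goes by the changing bonds and by which of them share an atom, not by what else the molecule bears; the largest member has 9 non-hydrogen atoms. The reactant is an open chain in which one nitrogen joins two unsaturated units: the alkene of C1 and C9, and the ketene of C2, C6 and its oxygen. This bridging nitrogen bears one hydrogen and is bonded to C9 and C2. C1, C9 and C2 each bear one hydrogen, and C6 bears only its oxygen and C2. The amino group on C1 and the bridging nitrogen on C9 stand cis across the double bond. Two carbon-carbon bonds must form, C2-C9 and C1-C6. C2-C6 drops to a single bond, and C9-C1 drops to a single bond. At the saddle point the reacting atoms C1, C9, C2 and C6 form a ring of four atoms. The product `N[C@@H:1]1[C:6](=O)[C@@H:2]2N[C@H:9]12` contains a four-membered ketone ring of C1, C6, C2 and C9, fused along C2-C9 to a three-membered ring of C2, C9 and the bridging nitrogen. C6 is now the ketone carbon, bonded to C1 and C2, and C1 bears the amino group, one hydrogen, C6 and C9. The geometries come from B3LYP-D3(BJ)/def2-SVP; the barriers, electronic energies in the gas phase, count from the minimum at the reactant end of the path. +0.3 kcal/mol: by so much this step's barrier moves from B3LYP-D3(BJ)/def2-SVP, 35.1 kcal/mol, to ωB97M-V/def2-TZVP, 35.4 kcal/mol. That move has a median of +0.1 kcal/mol in its class (53 steps computed alike) and runs from -5.1 kcal/mol to +2.6 kcal/mol in eight of ten: this step lies inside that span. The class's median move is small, +0.1 kcal/mol, so it is the allowance that counts; for a next step of this class computed alike, add the class's median to its barrier at B3LYP-D3(BJ)/def2-SVP and allow 5.2 kcal/mol either way for the barrier at ωB97M-V/def2-TZVP: it held in eight of ten or more of these steps. This step's own barriers, 35.1 kcal/mol at B3LYP-D3(BJ)/def2-SVP and 35.4 kcal/mol at ωB97M-V/def2-TZVP, differ by 0.3 kcal/mol; the class's median added gives a sum of 35.2 kcal/mol, 0.2 kcal/mol away: within the allowance. This step is one of the 53 steps counted.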